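`C[C:5](C)=[N+:1]=[N-:4].C[C:6](C=O)=[CH2:3]`

Student: How high is the barrier of this cycloaddition, and how far does the number differ from one level of theory to another?

Tutor: Begin with the ring in which the bonds change. At the saddle point the reacting atoms C5, N1, N4, C3 and C6 form a ring of five atoms, with the aldehyde's carbonyl group s-trans to the reacting C6-C3 double bond. The whole step reads `C[C:5](C)=[N+:1]=[N-:4].C[C:6](C=O)=[CH2:3]>>C[C:5]1(C)[N:1]=[N:4][CH2:3][C@@:6]1(C)C=O`. The diazo compound `C[C:5](C)=[N+:1]=[N-:4]` brings C5, N1 and N4. The aldehyde `C[C:6](C=O)=[CH2:3]` brings the methylene end C3 and its neighbour C6, the carbon that bears the methyl group and the formyl group. Two bonds form: C5-C6 is a new bond between two carbons, and N4-C3 is a new bond between nitrogen and the methylene end. Within the partners, C5-N1 drops to a single bond and C6-C3 drops to a single bond as well. The product `CC1(C)N=NC[C@@]1(C)C=O` keeps a nitrogen-nitrogen double bond in its ring.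

The saddle point and the minima on both sides were optimised at B3LYP-D3(BJ)/def2-SVP; every other level is a single point on those geometries. What is open, then? How high is the barrier at the geometry's own level? What do the two other levels give for it? Which way, and by how much, does each one shift it?

A word on conventions before any energy: the level is B3LYP-D3(BJ)/def2-SVP in the gas phase and the energies are given in electronic energy, unless something else is named; a barrier is counted from the separated molecules. As for the climb to the saddle point, the barrier in electronic energy above the separated molecules in the gas phase, always with the saddle point and the minima on both sides as optimised at B3LYP-D3(BJ)/def2-SVP, comes to 6.3 kcal/mol at B3LYP-D3(BJ)/def2-SVP, 7.3 kcal/mol at M06-2X/6-31G(d) and 9.2 kcal/mol at ωB97X-D/def2-SVP.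

The reaction energies come next, in the same order of levels. For the geometry's own level the calculation finds a reaction energy in electronic energy between the separate, relaxed molecules of the two sides at B3LYP-D3(BJ)/def2-SVP in the gas phase that comes to -28.7 kcal/mol. The second level has a reaction energy in electronic energy between the separate, relaxed molecules of the two sides at M06-2X/6-31G(d)//B3LYP-D3(BJ)/def2-SVP in the gas phase that comes to -39.1 kcal/mol. The third level yields a reaction energy in electronic energy between the separate, relaxed molecules of the two sides at ωB97X-D/def2-SVP//B3LYP-D3(BJ)/def2-SVP in the gas phase that comes to -36.6 kcal/mol.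

Now the shifts of the barrier against the geometry's own level. Going from B3LYP-D3(BJ)/def2-SVP to M06-2X/6-31G(d)//B3LYP-D3(BJ)/def2-SVP, in electronic energy in the gas phase, moves the barrier, counted from the separated molecules, by 1.0 kcal/mol, which counts as about the same. Going from B3LYP-D3(BJ)/def2-SVP to ωB97X-D/def2-SVP//B3LYP-D3(BJ)/def2-SVP, in electronic energy in the gas phase, raises the barrier, counted from the separated molecules, by 2.9 kcal/mol.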